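`C[C:1](C)=[CH:9][CH2:7][O:3][S@@:8](=O)C(F)F`

The bond to make is C1-S8 and the bond to break is C7-O3, as the drawn step shows: `C[C:1](C)=[CH:9][CH2:7][O:3][S@@:8](=O)C(F)F>>C[C:1](C)([CH:9]=[CH2:7])[S:8](=O)(C(F)F)=[O:3]`. The step drawn here, read from left to right, is a [2,3] rearrangement of an allyl sulfinate to an allyl sulfone. On the left, C1 carries two methyl groups and is double-bonded to C9, C9 is joined to C7, and C7 holds O3, which is joined to S8. S8 also carries a second oxygen and a difluoromethyl group. On the right, S8 is bonded to C1 and still holds O3, and the double bond now joins C9 and C7. C9-C7 rises to a double bond, C1-C9 drops to a single bond, and O3-S8 rises to a double bond. At the transition state the reacting atoms form a ring of five atoms.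

A synthetic chemist wants one number for this step, yet one saddle point carries several. How high is the barrier? From which starting point is it counted? How far does it move with the level of theory? What does the surrounding medium do to it?

Start with the plain case: what follows is electronic energy at ωB97M-V/def2-TZVP on geometries from B3LYP-D3(BJ)/def2-SVP in the gas phase, with each barrier counted from the reactant at its lowest located minimum, wherever nothing else is named. For this rearrangement the calculation gives a barrier of 32.2 kcal/mol at ωB97M-V/def2-TZVP//B3LYP-D3(BJ)/def2-SVP in the gas phase, in electronic energy, above the reactant at its lowest located minimum.

The path itself begins at a minimum of its own, and that minimum is a second place to count from. The same saddle point then carries a barrier of 30.0 kcal/mol at ωB97M-V/def2-TZVP//B3LYP-D3(BJ)/def2-SVP in the gas phase, in electronic energy, above the minimum at the reactant end of the path.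

Now keep the geometries and change the method used for the energy. On the geometries optimised at B3LYP-D3(BJ)/def2-SVP, the saddle point's and those of the minima on both sides, the barrier in electronic energy above the reactant at its lowest located minimum in the gas phase comes to 31.5 kcal/mol at B3LYP-D3(BJ)/def2-SVP, 32.2 kcal/mol at B3LYP/6-31G(d), 38.1 kcal/mol at ωB97X-D/def2-SVP and 32.2 kcal/mol at ωB97M-V/def2-TZVP. Each value can be held against the level that produced the geometries. For the second of those values, from B3LYP-D3(BJ)/def2-SVP to B3LYP/6-31G(d)//B3LYP-D3(BJ)/def2-SVP the barrier, counted from the reactant at its lowest located minimum, moves by 0.7 kcal/mol: the two values count as about the same; both barriers are in electronic energy in the gas phase. For the third, from B3LYP-D3(BJ)/def2-SVP to ωB97X-D/def2-SVP//B3LYP-D3(BJ)/def2-SVP the barrier, counted from the reactant at its lowest located minimum, rises by 6.6 kcal/mol; both barriers are in electronic energy in the gas phase.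

Last comes the medium, the part a chemist chooses when picking a solvent. The calculation treats two solvents, each with two continuum models. In the one solvent, the barrier, counted from the reactant at its lowest located minimum, falls by 2.9 kcal/mol on the way from the gas phase into a conductor-like polarizable continuum model of toluene, at B3LYP-D3(BJ)/def2-SVP, in electronic energy. With the other model of that solvent, the barrier, counted from the reactant at its lowest located minimum, falls by 2.1 kcal/mol on the way from the gas phase into the SMD (solvation model based on density) continuum model of toluene, at B3LYP-D3(BJ)/def2-SVP, in electronic energy. In the second solvent, the barrier, counted from the reactant at its lowest located minimum, falls by 5.3 kcal/mol on the way from the gas phase into a conductor-like polarizable continuum model of acetonitrile, at B3LYP-D3(BJ)/def2-SVP, in electronic energy. With its other model, the barrier, counted from the reactant at its lowest located minimum, falls by 4.7 kcal/mol on the way from the gas phase into the SMD (solvation model based on density) continuum model of acetonitrile, at B3LYP-D3(BJ)/def2-SVP, in electronic energy.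

That leaves where the step leads, the sulfone `C=CC(C)(C)S(=O)(=O)C(F)F`. The step comes out with a -6.8 kcal/mol reaction energy at ωB97M-V/def2-TZVP//B3LYP-D3(BJ)/def2-SVP in the gas phase, in electronic energy, between the minima at the two ends of the path. The same step comes out with a 4.7 kcal/mol reaction energy at B3LYP-D3(BJ)/def2-SVP in the gas phase, in electronic energy, between the minima at the two ends of the path.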